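Here is the step on the board: `COc1cc2ccc([C@@](c3cnco3)(C(C)C)[OH:4])cc2cc1OC.CC(C)[C:8](=O)[n+:3]1ccc(N2CCCC2)cc1.CC(C)C(=O)[O-:6]>>COc1cc2ccc([C@@](c3cnco3)(C(C)C)[O:4][C:8](=O)C(C)C)cc2cc1OC.CC(C)C(=O)[OH:6].c1c[n:3]ccc1N1CCCC1`. The bonds to make are O4-C8 and H4-O6; the bonds to break are C8-N3 and O4-H4. As drawn, the step is an acyl transfer from an acyl pyridinium ion to an alcohol, with a carboxylate taking the proton.

What sits on and next to the reacting atoms? In the substrate, H4 is bonded to O4, and O4 stands on a carbon that also carries an isopropyl group, a five-membered ring with one nitrogen and one oxygen, and a fused pair of six-membered rings with two methoxy groups. C8 is a carbonyl carbon that carries an isopropyl group and is bonded to N3. N3 is the positively charged ring nitrogen, and the carbon opposite it in that six-membered ring bears the pyrrolidine ring. O6 belongs to the isobutyrate, which carries the negative charge.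

Now put the open questions to the structures. At the transition state, does H4 sit nearer O4 or O6? How far has each bond changed there? How high is the barrier?

What do the bonds to be broken measure on the reactant side? The calculation finds a C8-N3 separation of 1.46 Å in the path's first minimum and O4-H4 measuring 1.00 Å at the path's reactant end. And at the transition state? The optimised structure shows 1.92 Å for O4-C8 and 1.05 Å for H4-O6 and 1.55 Å for C8-N3 and 1.52 Å for O4-H4 in the transition state. For the new bonds, the other side of the step has O4-C8 of length 1.35 Å at the end of the path and H4-O6 measuring 1.02 Å at the product end of the path.

How far has each bond changed? One note on the next numbers: bond orders are Wiberg's, taken from GFN2-xTB. For the bonds being made, you read a bond order of 0.40 for O4-C8 in the transition structure and a bond order of 0.68 for H4-O6. For the bonds being broken, you read a bond order of 0.79 for C8-N3 and a bond order of 0.15 for O4-H4.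

So how high is the climb? The neural network potential OrbMol v2 yielded the coordinates and energies. The potential imitates ωB97M-V with def2-TZVPD. A small network taught on related steps at the potential's target DFT level corrected the electronic energies. Note that counting starts at the starting minimum, with gas-phase electronic energy; in that minimum the molecules form one complex. The calculation gives this step a 20.5 kcal/mol barrier. And where does the step come out? Computed, it has a -15.9 kcal/mol reaction energy from one end of the path to the other, the products staying together as one complex. The barrier is counted from a single conformer and arrangement of the partners, and a lower one may exist. Zero-point energy is not part of the electronic energies, and a hydrogen moves in this step. A hydrogen bond that is not drawn joins the former H4 to N3 at the end. The path ends with the pyridine off the carbon, and a shallow adduct in between cannot be ruled out at the reference level.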